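One position varies here: the group on the methylene carbon next to the aldehyde carbon. I try five groups there: 2-furyl, difluoromethyl, methoxycarbonyloxy, fluoro and 3-furyl.

I start from the drawn reaction of the 2-furyl member: `Cl[c:4]1o[cH:5][cH:3][cH:2]1.c1coc(C[CH:7]=[O:6])c1>>Cl[C@@:4]12O[C@@H:5]([CH:3]=[CH:2]1)[O:6][C@H:7]2Cc1ccco1`. The chlorofuran `Clc1ccco1` is the same in all five. The aldehydes are `O=CCc1ccco1`, `O=CCC(F)F` and `COC(=O)OCC=O`, then `O=CCF` and `O=CCc1ccoc1`.

I read the labels now. C4 carries the chlorine and C5 carries a hydrogen. Both are bonded to the ring oxygen. C7 is the aldehyde carbon and O6 is its oxygen. Two bonds form: C4-C7 and C5-O6. C7-O6 drops to a single bond. C4-C2 and C3-C5 drop to single bonds as well, and C2-C3 rises to a double bond. At the transition state the reacting atoms form a ring of six: C4, C2, C3, C5, O6 and C7. All five members have that ring of six atoms.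

Now the difference. C7 is bonded to the methylene, and the varied group stands on that methylene, one carbon away from C7. None of the reacting bonds runs through the group. I sort the five by the atom that the methylene carries. The two furyl members put a ring carbon there: 2-furyl through the carbon bonded to that ring's oxygen, 3-furyl through a carbon with no bond to it. The difluoromethyl member puts a saturated carbon there, and that carbon bears two fluorines. The fluoro member puts fluorine there directly. The methoxycarbonyloxy member puts an oxygen there, and that oxygen is bonded to a carbonyl carbon with a methoxy group. That makes two members with an atom other than carbon on the methylene.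

Two questions are open. How high is the climb for each member? And what else changes from member to member?

For the energies, unless the sentence names something else, read every energy as electronic energy at ωB97M-V/def2-TZVP on geometries from B3LYP-D3(BJ)/def2-SVP in the gas phase and every barrier as measured from the separated molecules.

I take the two members with an atom other than carbon on the methylene. There, the barrier in electronic energy above the separated molecules at ωB97M-V/def2-TZVP//B3LYP-D3(BJ)/def2-SVP in the gas phase for the methoxycarbonyloxy member, 20.5 kcal/mol, is lower than that for the fluoro member, 21.6 kcal/mol. Now I put a furyl member beside the saturated carbon: the barrier in electronic energy above the separated molecules at ωB97M-V/def2-TZVP//B3LYP-D3(BJ)/def2-SVP in the gas phase for the 2-furyl member, 21.4 kcal/mol, is lower than that for the difluoromethyl member, 22.9 kcal/mol. The 3-furyl aldehyde is still open. Its calculation comes out with a barrier of 22.4 kcal/mol in electronic energy above the separated molecules at ωB97M-V/def2-TZVP//B3LYP-D3(BJ)/def2-SVP in the gas phase for the 3-furyl member. Across the five I note a range of 2.4 kcal/mol between the lowest and the highest value of the barrier in electronic energy above the separated molecules at ωB97M-V/def2-TZVP//B3LYP-D3(BJ)/def2-SVP in the gas phase in the series.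

One quantity at a time, then. Does the reaction energy change from member to member? I go through the same order. The calculation has a reaction energy of -3.7 kcal/mol in electronic energy between the separate, relaxed molecules of the two sides at ωB97M-V/def2-TZVP//B3LYP-D3(BJ)/def2-SVP in the gas phase for the methoxycarbonyloxy member. Beside it stands a reaction energy of -2.9 kcal/mol in electronic energy between the separate, relaxed molecules of the two sides at ωB97M-V/def2-TZVP//B3LYP-D3(BJ)/def2-SVP in the gas phase for the 2-furyl member. I also note a reaction energy of -2.9 kcal/mol in electronic energy between the separate, relaxed molecules of the two sides at ωB97M-V/def2-TZVP//B3LYP-D3(BJ)/def2-SVP in the gas phase for the difluoromethyl member. Then comes a reaction energy of -2.2 kcal/mol in electronic energy between the separate, relaxed molecules of the two sides at ωB97M-V/def2-TZVP//B3LYP-D3(BJ)/def2-SVP in the gas phase for the fluoro member. Last I write down a reaction energy of -1.4 kcal/mol in electronic energy between the separate, relaxed molecules of the two sides at ωB97M-V/def2-TZVP//B3LYP-D3(BJ)/def2-SVP in the gas phase for the 3-furyl member.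

Next I turn to the saddle points themselves. Bond orders are Wiberg bond orders in the IAO basis and charges are IAO charges, at B3LYP-D3(BJ)/def2-SVP. The transition state is central in all five members.

Which of the two new bonds has come further, and does the answer change with the group? I take the lengths. The optimised structures show 1.90 Å for C4-C7 and 1.98 Å for C5-O6 at the transition state of the 2-furyl member, 1.90 Å for C4-C7 and 1.99 Å for C5-O6 at the transition state of the fluoro member and 1.91 Å for C4-C7 and 1.99 Å for C5-O6 at the transition state of the methoxycarbonyloxy member. The two remaining members each get a sentence of their own. Here I find 1.85 Å for C4-C7 and 2.03 Å for C5-O6 at the transition state of the 3-furyl member; at the transition state of the 3-furyl member, C5-O6 is less advanced than C4-C7. The other one has 1.87 Å for C4-C7 and 2.02 Å for C5-O6 at the transition state of the difluoromethyl member; at the transition state of the difluoromethyl member, C5-O6 is less advanced than C4-C7.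

One quantity remains for me. What charge does the aldehyde oxygen carry at the saddle point? I write down O6 with a charge of -0.48 e at the transition state of the 2-furyl member, O6 with a charge of -0.48 e at the transition state of the fluoro member and O6 with a charge of -0.48 e at the transition state of the methoxycarbonyloxy member. I put beside them O6 with a charge of -0.50 e at the transition state of the 3-furyl member and O6 with a charge of -0.50 e at the transition state of the difluoromethyl member.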